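`C[C:3](=[S:6])[O:5][c:7]1ccccc1[N+](=O)[O-]>>C[C:3]([S:6][c:7]1ccccc1[N+](=O)[O-])=[O:5]`

`C[C:3](=[S:6])[O:5][c:7]1ccccc1Oc1ccccc1>>C[C:3]([S:6][c:7]1ccccc1Oc1ccccc1)=[O:5]`

The two reactions shown share their class: either one, taken from left to right as drawn, is a 1,3 shift of an aryl group from oxygen to sulfur in O-aryl thiono compounds.

Same in both reactions: a benzene ring with its carbon C7, a methyl group on C3, and the three atoms C3, O5 and S6 that make up the unit on that ring. On the left-hand side of the nitro member and of the phenoxy member alike, C7 carries O5, O5 is singly bonded to C3, and C3 is doubly bonded to S6, which is the end atom of the unit. On the right-hand side of both, C7-S6 is a new bond and C7-O5 is gone. O5-C3 rises to a double bond and C3-S6 drops to a single bond. S6 now stands between the ring and C3, and O5 is the end atom.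

The one thing changed from member to member is a group on the ring. In the nitro member it is the nitro group, bound through its nitrogen. In the phenoxy member it is the phenoxy group, bound through its own oxygen, a separate atom from O5, which carries a second benzene ring. Either group stands on a ring carbon next to C7, on both sides of the reaction, so it sits next to an atom whose bonds change. On the left-hand side that ring carbon is two bonds from O5; on the right-hand side it is two bonds from S6.

Lower means further towards the negative; at 1.0 kcal/mol or less apart, two reaction energies are too close to call; only the medium changes; the reaction energies stay electronic and at B3LYP-D3(BJ)/def2-SVP; right-hand side less left-hand side, taken between the reactant and the product, each at its lowest located minimum: that is either member's reaction energy; the same structures, those optimised in the gas phase, are used in both media.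

In the gas phase the nitro member shows a reaction energy of -10.5 kcal/mol, the phenoxy member one of -11.9 kcal/mol; the phenoxy member's reaction energy is the lower of the two, by 1.4 kcal/mol.

In a conductor-like polarizable continuum model of toluene the reaction energy of the nitro member is -11.1 kcal/mol and that of the phenoxy member -12.2 kcal/mol: the phenoxy member is lower in reaction energy by 1.1 kcal/mol.

Subtracting the nitro member's reaction energy from the phenoxy member's gives the energy of a formal exchange: the phenoxy member's reaction forwards, the nitro member's backwards.

The step from the gas phase to the conductor-like model of toluene changes the reaction energy of the nitro member by -0.6 kcal/mol and that of the phenoxy member by -0.3 kcal/mol; with its sign, the difference is -1.4 kcal/mol before and -1.1 kcal/mol after the change, 0.3 kcal/mol apart.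

Within the class (160 counted pairs from 145 reactions), the median sizes are 0.3 kcal/mol for the shift of a reaction energy and 0.1 kcal/mol for the change of a difference; in eight pairs out of ten the change stays at 0.3 kcal/mol or less; of 60 pairs with a lower member in the gas phase, that member is still the lower in the conductor-like model of toluene in 53, the other one in none, and the call is too close in 7; the pairs counted for the class include this pair.

For a pair of the class that was not counted, carry the difference in the gas phase over unchanged; eight times out of ten the difference in the conductor-like model of toluene lies within 0.3 kcal/mol of that; the lower member stays the lower in 53 of 60 pairs that can be ranked; for a single reaction energy the median shift is 0.3 kcal/mol: at least twice a difference's 0.1 kcal/mol; the 0.3 kcal/mol reflects how the differences scatter, not how accurate the continuum model is.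

This pair: a change of 0.3 kcal/mol in the difference, within the 0.3 kcal/mol that covers eight pairs in ten; the ranking is the same both times: the phenoxy member lies lower in the gas phase and in the conductor-like model of toluene.

How often such an estimate holds was counted on some computed cases of the class; for further cases it may hold less often.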